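`Fc1ccccc1/[N:6]=[CH:4]/[O:3][c:1]1ccccc1>>Fc1ccccc1[N:6]([CH:4]=[O:3])[c:1]1ccccc1`

`FC(F)/[N:6]=[CH:4]/[O:3][c:1]1ccccc1>>FC(F)[N:6]([CH:4]=[O:3])[c:1]1ccccc1`

The two reactions drawn here belong to one class: read from left to right, each is a Chapman rearrangement.

The two reactants differ at a single position, the group on N6. The 2-fluorophenyl member carries there a benzene ring with one fluorine on the ring carbon adjacent to the carbon bonded to N6, and the difluoromethyl member carries one carbon bearing two fluorines and a hydrogen. The remainder of the reactant is common to both. Each molecule is an aryl formimidate: an unsubstituted phenyl ring is attached through C1 to O3, O3 is bonded to C4, and C4 bears one hydrogen and is joined by a double bond to N6. The atoms C1, O3, C4 and N6 make up an open chain, and the reaction joins its two ends. In both members C1-N6 forms and C1-O3 breaks. O3-C4 rises to a double bond, and C4-N6 drops to a single bond. The varied group sits directly on a reacting atom: N6 gains a bond to C1, while no bond within the group itself forms or breaks. The products are formamides, in which C4 keeps its hydrogen and O3 is the carbonyl oxygen. The 2-fluorophenyl member yields a formamide whose N6 bears a phenyl ring and a 2-fluorophenyl ring; the difluoromethyl member yields one whose N6 bears a phenyl ring and a difluoromethyl group.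

Which barrier is the lower is said only for gaps over 1.0 kcal/mol; all barriers here are electronic energies in the gas phase; the zero of both barriers is the reactant at its lowest located minimum; no structure is optimised anew for either level: the geometries are those of B3LYP-D3(BJ)/def2-SVP.

At B3LYP-D3(BJ)/def2-SVP, the 2-fluorophenyl member has a barrier of 43.1 kcal/mol and the difluoromethyl member one of 47.8 kcal/mol, a gap of 4.7 kcal/mol with the 2-fluorophenyl member as the lower.

The 2-fluorophenyl member's barrier stands at 44.5 kcal/mol and the difluoromethyl member's at 47.7 kcal/mol at ωB97M-V/def2-TZVP: the 2-fluorophenyl member has the lower one, by 3.2 kcal/mol.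

Going from B3LYP-D3(BJ)/def2-SVP to ωB97M-V/def2-TZVP, the barrier of the 2-fluorophenyl member moves by +1.4 kcal/mol, that of the difluoromethyl member by -0.1 kcal/mol: the gap (the difluoromethyl member's barrier less the 2-fluorophenyl member's) goes from +4.7 kcal/mol to +3.2 kcal/mol and so moves by 1.5 kcal/mol.

Taking the counted pairs of the class together, 178 pairs of 132 reactions, the sizes of the moves have these medians: 0.5 kcal/mol for a barrier, 0.5 kcal/mol for a gap; for eight of ten gaps the move is 1.0 kcal/mol or less; the order that is called at B3LYP-D3(BJ)/def2-SVP, in 99 pairs, stands at ωB97M-V/def2-TZVP in 79, is turned round in none and is too close to call in 20; this pair is one of those counted.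

With a further pair of the class in view, the gap at ωB97M-V/def2-TZVP is estimated as the gap at B3LYP-D3(BJ)/def2-SVP, plus or minus 1.0 kcal/mol in eight cases of ten; the barriers themselves move no further in this class: 0.5 kcal/mol in the median against 0.5 kcal/mol; none of these numbers says how accurate either level is.

Here the gap moves by 1.5 kcal/mol and so lies beyond the 1.0 kcal/mol that eight of ten keep; the order of the two holds, with the 2-fluorophenyl member the lower at B3LYP-D3(BJ)/def2-SVP as at ωB97M-V/def2-TZVP.

How often such an estimate holds was counted on some computed cases of the class; for further cases it may hold less often.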